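Which bonds have to be made and broken in `[CH:7]#[N+:4][CH2-:1].CCOC(=O)/[CH:6]=[CH:2]/C>>CCOC(=O)[C@H:6]1[CH2:1][N:4]=[CH:7][C@@H:2]1C`, and what stands on each side of it?

The two bonds to make are C7-C2 and C1-C6, and C2-C6 drops to a single bond. As drawn, from left to right, this step is a 1,3-dipolar cycloaddition of a nitrile ylide to an alkene. On the left stand two molecules. The ylide, `[CH:7]#[N+:4][CH2-:1]`, is a chain of three heavy atoms: C7 carries one hydrogen and a triple bond to N4, N4 carries the formal positive charge, and C1 is a methylene end with the formal negative charge. The alkene, `CCOC(=O)/[CH:6]=[CH:2]/C`, is drawn trans across C2-C6. C2 carries one hydrogen and a methyl group, and C6 carries one hydrogen and the ethyl ester group, joined through its carbonyl carbon. On the right stands one molecule, `CCOC(=O)[C@H:6]1[CH2:1][N:4]=[CH:7][C@@H:2]1C`, with a five-membered ring of C6, C1, N4, C7 and C2. No atom leaves its partner in this step. The carbon-nitrogen triple bond of the ylide stands as a carbon-nitrogen double bond in the ring. The product carries no formal charge. C2 and C6 are stereocentres in the product, each drawn with a defined configuration.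

One set of geometries, optimised at B3LYP-D3(BJ)/def2-SVP, serves both levels; electronic energies in the gas phase are used throughout; a reaction energy is the difference between the separate, relaxed molecules of the two sides. The reaction energy of this step is -67.2 kcal/mol at B3LYP-D3(BJ)/def2-SVP, -74.0 kcal/mol at ωB97M-V/def2-TZVP, a shift of -6.8 kcal/mol. Over 262 counted steps of this class, the same change of level shifts the reaction energy by -6.6 kcal/mol in the median, by -7.9 kcal/mol to -5.8 kcal/mol in eight of ten; among those counted, this step lies inside that span. Given a further step of the class, the estimate of the reaction energy at ωB97M-V/def2-TZVP is the value at B3LYP-D3(BJ)/def2-SVP less 6.6 kcal/mol, allowing 1.3 kcal/mol, that span's farthest reach from its median; the margin is on the shift between the two levels alone, not on how accurate either level is. Worked on this step, -67.2 kcal/mol less 6.6 kcal/mol makes -73.8 kcal/mol; the calculation at ωB97M-V/def2-TZVP has -74.0 kcal/mol; the difference, 0.2 kcal/mol, is inside the margin.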